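Which groups sit at the reacting atoms of `c1csc([C:4]#[CH:8])c1.Cl[B:3](Cl)[Cl:7]>>Cl[B:3](Cl)/[C:4](c1cccs1)=[CH:8]\[Cl:7]`? C4 bears the thiophene ring and C8 bears a hydrogen, the two carbons being joined by a triple bond, while B3 bears three chlorines, Cl7 among them.

As drawn, from left to right, this step is a haloboration of an alkyne, boron and the halogen adding to one side over four centres.

What are the two molecules on the left? The first is a terminal alkyne. Its ring has five members, one of them sulfur. C4 is attached to the ring carbon next to that sulfur. The second molecule is boron trichloride.

What stands on the right? There is one molecule, an alkene. One alkene carbon carries the ring and a dichloroboryl group; the other carries a chlorine and the hydrogen. The ring and the hydrogen share one side of the double bond.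

Which bonds separate the two sides? Two bonds form, C4-B3 and C8-Cl7, and one breaks, B3-Cl7: Cl7 passes from boron to C8. C4-C8 is a triple bond on the left and a double bond on the right. B3 has three neighbours on both sides, with C4 in the place of Cl7.

Reaction energies are differences between the separate, relaxed molecules of the two sides; the comparison is of electronic energies in the gas phase; both levels are run on one set of geometries, from B3LYP-D3(BJ)/def2-SVP.

The reaction energy of this step is -18.8 kcal/mol at B3LYP-D3(BJ)/def2-SVP, -15.8 kcal/mol at B3LYP-D3(BJ)/def2-TZVP, a shift of +3.0 kcal/mol.

Among the 62 steps counted for this class, shifts run from +2.4 kcal/mol to +4.0 kcal/mol in eight cases of ten, with a median of +3.1 kcal/mol; this step is among those counted and lies inside that span.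

For a further step in this class, the estimate of the reaction energy at B3LYP-D3(BJ)/def2-TZVP is the value at B3LYP-D3(BJ)/def2-SVP plus 3.1 kcal/mol, with a margin of 0.9 kcal/mol, that span's farthest reach from its median; what the margin covers is the shift's spread among the counted steps, not the error of either level.

For this step the rule yields -18.8 kcal/mol plus 3.1 kcal/mol, that is -15.7 kcal/mol; the calculation at B3LYP-D3(BJ)/def2-TZVP has -15.8 kcal/mol, 0.1 kcal/mol away, inside the margin.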